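Which groups stand at the reacting atoms of `O=[C:1]=[CH:3]C(F)(F)F.CC(C(C)C)=[C:4]=[O:7]>>C/C(C(C)C)=[C:4]1\[C@H:3](C(F)(F)F)[C:1](=O)[O:7]1`? Both partners are ketenes. In the left one, C3 carries a hydrogen and a trifluoromethyl group, and a double bond joins it to C1, whose other double bond goes to an oxygen. In the right one, C4 has a double bond to O7 and a second double bond to a carbon bearing a methyl group and an isopropyl group. That carbon bears no hydrogen, and C3 bears one.

What does the product look like as drawn? It is a four-membered ring of three carbons and one oxygen, a cyclic ester. Going round it, the atoms are C1, C3, C4 and O7. C1 is the carbonyl carbon of that ester, with its outer oxygen still double-bonded. C3 is now a saturated ring carbon with its hydrogen and its trifluoromethyl group, drawn with a defined configuration. C4 bears a double bond outside the ring to the carbon with the methyl and isopropyl groups, and this double bond is drawn with a defined geometry as well.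

Which bonds must change to get there? C3-C4 forms and links the two partners carbon to carbon. C1-O7 forms and closes the ring, so the oxygen of the right partner ends up bound to the carbonyl carbon of the left one. C3-C1 drops to a single bond, and C4-O7 drops to a single bond. O7 thus passes from a carbonyl oxygen to a ring oxygen between C4 and C1.

What stays as it was? The outer carbonyl bond at C1 and the carbon-carbon double bond to the carbon with the methyl and isopropyl groups appear on both sides of the reaction as drawn. The trifluoromethyl, methyl and isopropyl groups also pass through intact.

How high is the barrier of this step? Energies are electronic, at B3LYP-D3(BJ)/def2-SVP; the barrier is counted from the complex of the two partners; each number in a solvent rests on single points at the gas-phase geometries and is set against the gas phase; 0.5 kcal/mol or less counts as about the same. In the calculation this step has a barrier of 30.9 kcal/mol in the gas phase. In acetonitrile the conductor-like model lowers the barrier by 0.4 kcal/mol and SMD lowers it by 0.7 kcal/mol: the first counts as about the same as in the gas phase. In toluene the conductor-like model lowers the barrier by 0.2 kcal/mol and SMD lowers it by 0.6 kcal/mol: the first counts as about the same as in the gas phase. Between the two solvents in the conductor-like model the barrier differs by 0.2 kcal/mol, which counts as about the same.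

The charges are IAO charges. As drawn, the labelled atoms are the carbons C1 and C3 of the trifluoromethyl partner and the carbon C4 and the oxygen O7 of the other partner; C3-C4 and C1-O7 form, and C3-C1 and C4-O7 drop to single bonds. The labelled atoms bear about as much charge, whatever its sign, at the transition state as at the reactant end of the path. Of every 100 steps computed alike whose labelled atoms bear about as much charge, signs aside, at the transition state, acetonitrile in the conductor-like model lowers the barrier in 51, leaves it about the same in 33 and raises it in 16: this step is one of the 33 with about the same barrier; in SMD acetonitrile lowers this step's barrier.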